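Notes to self on the formyl shift that closes an epoxide. What the forecaster could see: the two drawn structures, `O=COCC(=O)C=O` going to `O=COC1(C=O)CO1`, the list of bonds that change, and the method that was to be applied. What it could not see: any energy, any length, any bond order.

Reading the drawing with labels, `O=C[C:1](C[O:3][CH:5]=O)=[O:4]>>O=C[C:1]1([O:4][CH:5]=O)C[O:3]1`. O3 is the ester oxygen on the methylene carbon, and it carries the formyl carbon C5. C1 is the ketone carbon, with O4 as its oxygen and an aldehyde group as its neighbour. C5-O3 breaks, C5-O4 forms, and C1-O3 closes a three-membered ring in the product. C1-O4 drops to a single bond.

Now the reasoning behind the guesses. The forecaster reasoned that a ketone carbonyl would be given up for a three-membered ring. It reasoned that the acyl transfer would have to pass through a tight cyclic array with poor alignment of the oxygen lone pairs. The forecaster concluded that the barrier should be high. The product was expected to lie above the reactant, so the transition state should look like the product side. The forecaster pictured the epoxide bond as advanced at that point, and it thought that the formyl carbon would have largely let go of its old oxygen. Its two bond lengths were guessed from that image.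

On to the computed saddle point, geometry before energies. The reacting atoms C1, O3, C5 and O4 form a ring of four atoms there, and the structure has a single imaginary frequency of 609i cm-1. For the epoxide bond the optimised structure has C1-O3 at 1.77 Å at the transition state; the forecast of 1.85 Å for C1-O3 was 0.08 Å too long, which counts as a hit. For reference, the same bond ends as C1-O3 at 1.40 Å at the product end of the path.

The old ester bond starts as C5-O3 at 1.36 Å at the reactant end of the path. At the saddle point the calculation finds C5-O3 at 1.86 Å at the transition state. On this length, the forecast of 1.75 Å for C5-O3 was 0.11 Å too short, which counts as a hit. For the two bonds at the formyl carbon, C5-O4 at the transition state, 1.76 Å, is shorter than C5-O3, 1.86 Å.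

How far along is each bond? A convention is needed here: charges are IAO charges and bond orders are Wiberg bond orders in the IAO basis, at B3LYP-D3(BJ)/def2-SVP. For the epoxide bond, C1-O3 stands at 50% of its change in bond order at the transition state. For the new ester bond, C5-O4 stands at 44% of its change in bond order, and for the old one, C5-O3 stands at 62% of its change in bond order. As an average, the three forming and breaking bonds have made 52% of their change in bond order on average. The carbonyl at C1 shows a C1-O4 bond order of 1.32. Regarding the course of the path, along the path the bonds change in one stage, with a synchronicity of 0.90 at the transition state. Where the saddle point sits: the blind forecast that the transition state would be late does not hold: this is a central transition state.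

Energies come at the end. Convention for these notes: energies are given in electronic energy at M06-2X/def2-TZVP//B3LYP-D3(BJ)/def2-SVP in the gas phase, unless something else is named, and a barrier is counted from the minimum at the reactant end of the path. The two ends of the path are separated by a 16.5 kcal/mol reaction energy in electronic energy between the minima at the two ends of the path at M06-2X/def2-TZVP//B3LYP-D3(BJ)/def2-SVP in the gas phase. The climb to the saddle point comes out as a barrier of 62.3 kcal/mol in electronic energy above the minimum at the reactant end of the path at M06-2X/def2-TZVP//B3LYP-D3(BJ)/def2-SVP in the gas phase. The blind forecast of 42.0 kcal/mol for the barrier in electronic energy above the minimum at the reactant end of the path at M06-2X/def2-TZVP//B3LYP-D3(BJ)/def2-SVP in the gas phase was 20.3 kcal/mol too low.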